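In `CC(C)(C)[N+:7](=[CH2:2])[O-:8].FC(F)(F)[C:3]#[CH:1]>>CC(C)(C)[N:7]1[CH2:2][C:3](C(F)(F)F)=[CH:1][O:8]1`, C2-C3 and O8-C1 form, C2-N7 drops to a single bond and C3-C1 drops to a double bond. As drawn, from left to right, this step is a 1,3-dipolar cycloaddition of a nitrone to an alkyne.

The left side holds two separate molecules. One is the nitrone: N7 carries a formal positive charge and a tert-butyl group, O8 carries a formal negative charge, and C2 is a methylene end. The other is a terminal alkyne: C1 bears the hydrogen and C3 bears the trifluoromethyl group. The right side holds one neutral molecule, a five-membered ring in which nitrogen and oxygen are direct neighbours. N7 and O8 have no formal charge there. No atom leaves: every atom of the two molecules stands in the product, and nothing new comes in from outside. Each new bond joins one end of the nitrone to one end of the alkyne. The methylene carbon C2 bonds to C3, the alkyne carbon with the trifluoromethyl group, and O8 bonds to C1, the alkyne carbon with the hydrogen. The one double bond of the ring lies between the two former alkyne carbons, with the trifluoromethyl group next to the methylene carbon and the hydrogen-bearing carbon next to oxygen.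

The class is one in which two molecules become one; for both reaction energies the reactant side's energy is taken off the product side's: a difference between the separate, relaxed molecules of the two sides; geometries, harmonic frequencies and energies are all computed at B3LYP-D3(BJ)/def2-SVP in the gas phase; 298.15 K, every species an ideal gas at 1 atm. The correction of this step is +16.1 kcal/mol: its reaction energy is -58.0 kcal/mol in electronic energy and -41.9 kcal/mol in free energy. Two molecules end as one, so free motion has turned into vibration: the entropy term alone comes to +13.0 kcal/mol; zero-point energy and thermal enthalpy make up the other +3.1 kcal/mol of the correction. Leaving the class aside and counting all 22,021 computed steps in which two molecules become one, none larger than 28 non-hydrogen atoms, the middle one of the corrections is +18.1 kcal/mol; four in five stay between +16.1 kcal/mol and +19.7 kcal/mol; so a step of no known class is estimated by its electronic reaction energy plus 18.1 kcal/mol, with 2.0 kcal/mol as the margin. That count is mostly of cycloadditions, though, and a whole class of any kind can lie outside its margin, often at about 15 kcal/mol. Narrowed to this class (422 counted steps) the median correction is +16.9 kcal/mol and four in five fall between +15.4 kcal/mol and +18.3 kcal/mol; this step lies inside that range. The reaction energy in free energy of a further step of this class is estimated by its electronic reaction energy plus 16.9 kcal/mol, the margin being 1.5 kcal/mol, as far as that range reaches from the median; such a margin covers the correction alone and says nothing of how accurate either reaction energy is. For this step the count of molecules alone leads to -39.9 kcal/mol, the calculation to -41.9 kcal/mol: a gap of 2.0 kcal/mol, inside the count's margin of 2.0 kcal/mol. With the class's median instead, -58.0 kcal/mol plus 16.9 kcal/mol makes -41.1 kcal/mol, 0.8 kcal/mol away from the computed -41.9 kcal/mol, inside the class's margin of 1.5 kcal/mol; the nearer estimate is the class's.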